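Before any energy, the structures themselves: `C[N+:5](=[CH2:9])[C-:8](C#N)[CH:2]=[C:7](C)[CH3:6]>>C[N:5]([CH3:9])/[C:8](C#N)=[CH:2]\[C:7](C)=[CH2:6]`. What sits on the reacting atoms? N5 carries the formal positive charge and holds a methyl group, the methylene carbon C9 and C8. C8 carries the formal negative charge and the cyano group, and it is joined to C2. C2 holds one hydrogen and is double-bonded to C7. C7 bears a methyl group and C6, a second methyl carbon, with H6 on it.

As drawn, from left to right, this step is a [1,6] shift of hydrogen from a methyl group, cis to the dipole on the far carbon of the vinyl group, to the methylene end of a vinyl azomethine ylide, giving an N-methyl-1-aminodiene.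

What has to change? H6-C6 breaks and H6-C9 forms. In the drawn product, C6-C7 rises to a double bond and C2-C8 rises to a double bond, while C7-C2 drops to a single bond and N5-C9 drops to a single bond. The formal charges are gone.

The drawing stops there. A barrier has to come from a calculation, and any barrier belongs to some level, so the first thing to ask is where the structures were found. The saddle point and the minima on both sides were optimised at B3LYP-D3(BJ)/def2-SVP in gas phase, and every other level is a single point on those geometries. Two questions stay open. How high is the barrier at the geometry's own level? And how far does that number differ from level to level?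

What follows is electronic energy at B3LYP-D3(BJ)/def2-SVP in the gas phase, with each barrier counted from the reactant at its lowest located minimum, wherever nothing else is named. For the geometry's own level, the calculation finds an 11.0 kcal/mol barrier in electronic energy above the reactant at its lowest located minimum at B3LYP-D3(BJ)/def2-SVP in the gas phase. Its companion number is a reaction energy of -11.5 kcal/mol in electronic energy between the reactant and the product, each at its lowest located minimum at B3LYP-D3(BJ)/def2-SVP in the gas phase.

What does the next level give on those geometries? On the same geometries, the calculation comes to a 12.3 kcal/mol barrier in electronic energy above the reactant at its lowest located minimum at B3LYP/6-31G(d)//B3LYP-D3(BJ)/def2-SVP in the gas phase. Beside it stands a reaction energy of -12.6 kcal/mol in electronic energy between the reactant and the product, each at its lowest located minimum at B3LYP/6-31G(d)//B3LYP-D3(BJ)/def2-SVP in the gas phase. From B3LYP-D3(BJ)/def2-SVP to B3LYP/6-31G(d)//B3LYP-D3(BJ)/def2-SVP the barrier, counted from the reactant at its lowest located minimum, rises by 1.3 kcal/mol; both barriers are in electronic energy in the gas phase.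

Next come two levels that differ in basis set, and each needs its own number. On the same geometries, the first yields a 12.6 kcal/mol barrier in electronic energy above the reactant at its lowest located minimum at M06-2X/6-31G(d)//B3LYP-D3(BJ)/def2-SVP in the gas phase. With it comes a reaction energy of -15.4 kcal/mol in electronic energy between the reactant and the product, each at its lowest located minimum at M06-2X/6-31G(d)//B3LYP-D3(BJ)/def2-SVP in the gas phase. From B3LYP-D3(BJ)/def2-SVP to M06-2X/6-31G(d)//B3LYP-D3(BJ)/def2-SVP the barrier, counted from the reactant at its lowest located minimum, rises by 1.6 kcal/mol; both barriers are in electronic energy in the gas phase.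

And the second? On those geometries it yields a 14.1 kcal/mol barrier in electronic energy above the reactant at its lowest located minimum at M06-2X/6-311+G(d,p)//B3LYP-D3(BJ)/def2-SVP in the gas phase. The two ends of the path then stand at a reaction energy of -14.4 kcal/mol in electronic energy between the reactant and the product, each at its lowest located minimum at M06-2X/6-311+G(d,p)//B3LYP-D3(BJ)/def2-SVP in the gas phase. From B3LYP-D3(BJ)/def2-SVP to M06-2X/6-311+G(d,p)//B3LYP-D3(BJ)/def2-SVP the barrier, counted from the reactant at its lowest located minimum, rises by 3.1 kcal/mol; both barriers are in electronic energy in the gas phase.

That leaves two more levels, and the same questions go to each. The first of these has a 9.2 kcal/mol barrier in electronic energy above the reactant at its lowest located minimum at PBE0-D3(BJ)/def2-SVP//B3LYP-D3(BJ)/def2-SVP in the gas phase. Its energy between the two ends is a reaction energy of -10.9 kcal/mol in electronic energy between the reactant and the product, each at its lowest located minimum at PBE0-D3(BJ)/def2-SVP//B3LYP-D3(BJ)/def2-SVP in the gas phase. From B3LYP-D3(BJ)/def2-SVP to PBE0-D3(BJ)/def2-SVP//B3LYP-D3(BJ)/def2-SVP the barrier, counted from the reactant at its lowest located minimum, falls by 1.8 kcal/mol; both barriers are in electronic energy in the gas phase.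

What remains is the last level, which has a 10.9 kcal/mol barrier in electronic energy above the reactant at its lowest located minimum at ωB97X-D/def2-SVP//B3LYP-D3(BJ)/def2-SVP in the gas phase. For the two ends it has a reaction energy of -14.4 kcal/mol in electronic energy between the reactant and the product, each at its lowest located minimum at ωB97X-D/def2-SVP//B3LYP-D3(BJ)/def2-SVP in the gas phase. From B3LYP-D3(BJ)/def2-SVP to ωB97X-D/def2-SVP//B3LYP-D3(BJ)/def2-SVP the barrier, counted from the reactant at its lowest located minimum, moves by 0.1 kcal/mol: the two values count as about the same; both barriers are in electronic energy in the gas phase.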